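`F[c:6]1[cH:4][cH:3][c:5]([O:8][CH2:1][CH:12]=[CH2:11])[cH:7][cH:9]1`

Two bonds define this step: C3-C11 forms and O8-C1 breaks. In the starting ether `F[c:6]1[cH:4][cH:3][c:5]([O:8][CH2:1][CH:12]=[CH2:11])[cH:7][cH:9]1` the oxygen O8 joins the ring carbon C5 to the methylene carbon C1, and C1 is followed by C12 and the terminal C11. C3 is the ring carbon next to C5 and carries a hydrogen. Joining C11 to C3 while C1 leaves O8 turns the three-carbon chain end for end, so that in the product `F[C:6]1=[CH:4][C@@H:3]([CH2:11][CH:12]=[CH2:1])[C:5](=[O:8])[CH:7]=[CH:9]1` the chain hangs from C3 by C11. The remaining changes can be read off the drawn structures. C5-O8 rises to a double bond, and C1-C12 rises to a double bond. C12-C11 drops to a single bond. C3, bearing both its hydrogen and the new substituent, becomes a saturated carbon in a six-membered carbocycle that now holds a ketone and two double bonds. The fluorine on C6 stays where it was.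

At the saddle point six of the labelled atoms form a ring, in a chair shape, and further bonds of the carbocycle that change lie outside that ring. All stationary points, the saddle point and the minima on both sides of it, were optimised at B3LYP-D3(BJ)/def2-SVP in the gas phase; every other level discussed below is a single-point evaluation on those structures.

What this case can show is limited to one matter. How high is the barrier at the level that supplied the geometries, and what does each of the other three levels make of the same stationary points? How does the reaction energy read at each of them?

A convention is needed before any energy is quoted: barriers are counted from the reactant at its lowest located minimum; unless something else is named they are given in electronic energy, in the gas phase, at B3LYP-D3(BJ)/def2-SVP. For the barrier, with the saddle point and the minima on both sides kept as optimised at B3LYP-D3(BJ)/def2-SVP, the barrier in electronic energy above the reactant at its lowest located minimum in the gas phase comes to 34.4 kcal/mol at B3LYP-D3(BJ)/def2-SVP, 37.6 kcal/mol at B3LYP/def2-SVP, 43.1 kcal/mol at ωB97M-V/def2-SVP and 40.4 kcal/mol at ωB97M-V/def2-TZVP.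

The reaction energies are taken in the same order of levels. The geometry's own level yields a 10.9 kcal/mol reaction energy in electronic energy between the separate, relaxed molecules of the two sides at B3LYP-D3(BJ)/def2-SVP in the gas phase. Next stands an 11.3 kcal/mol reaction energy in electronic energy between the separate, relaxed molecules of the two sides at B3LYP/def2-SVP//B3LYP-D3(BJ)/def2-SVP in the gas phase. The third entry is a 10.6 kcal/mol reaction energy in electronic energy between the separate, relaxed molecules of the two sides at ωB97M-V/def2-SVP//B3LYP-D3(BJ)/def2-SVP in the gas phase. The series closes with a 9.4 kcal/mol reaction energy in electronic energy between the separate, relaxed molecules of the two sides at ωB97M-V/def2-TZVP//B3LYP-D3(BJ)/def2-SVP in the gas phase.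

There remain the differences in barrier against the level of the geometries, again level by level. To begin, going from B3LYP-D3(BJ)/def2-SVP to B3LYP/def2-SVP//B3LYP-D3(BJ)/def2-SVP, in electronic energy in the gas phase, raises the barrier, counted from the reactant at its lowest located minimum, by 3.1 kcal/mol. For the next level, going from B3LYP-D3(BJ)/def2-SVP to ωB97M-V/def2-SVP//B3LYP-D3(BJ)/def2-SVP, in electronic energy in the gas phase, raises the barrier, counted from the reactant at its lowest located minimum, by 8.7 kcal/mol. Finally, going from B3LYP-D3(BJ)/def2-SVP to ωB97M-V/def2-TZVP//B3LYP-D3(BJ)/def2-SVP, in electronic energy in the gas phase, raises the barrier, counted from the reactant at its lowest located minimum, by 6.0 kcal/mol.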